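`CO[B:7](OC)[CH2:6][CH:1]=[CH2:8].C[CH:3]=[O:4]`

Two bonds have to be made and one has to be broken. C8-C3 forms between the free end of the allyl group and the carbonyl carbon, B7-O4 forms between boron and the carbonyl oxygen, and C6-B7 breaks. The partners are the allyl boronate `CO[B:7](OC)[CH2:6][CH:1]=[CH2:8]` and the aldehyde `C[CH:3]=[O:4]`, and the product is `CO[B:7](OC)[O:4][C@H:3](C)[CH2:8][CH:1]=[CH2:6]`. The drawn structures show the rest of the bookkeeping. C8-C1 drops to a single bond, C1-C6 rises to a double bond, and O4-C3 drops to a single bond. The allyl group ends up turned round, with C8 attached to the new stereocentre and C6 as the new methylene end.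

At the saddle point the reacting atoms C1, C6, B7, O4, C3 and C8 form a ring of six atoms, and the calculation finds it as a boat. That saddle point and the minima on both sides were optimised at B3LYP-D3(BJ)/def2-SVP; the other levels are single points on those geometries.

What I want to know as someone who reads such numbers in papers is this. How high is the climb to this saddle point? And how much does the answer move when the same structures are evaluated with another functional and basis set?

For what comes next, energies are given in electronic energy at B3LYP-D3(BJ)/def2-SVP in the gas phase, unless something else is named, and a barrier is counted from the separated molecules. The calculation gives a barrier of 6.1 kcal/mol in electronic energy above the separated molecules at B3LYP-D3(BJ)/def2-SVP in the gas phase. The next level gives a barrier of 8.1 kcal/mol in electronic energy above the separated molecules at PBE0-D3(BJ)/def2-TZVP//B3LYP-D3(BJ)/def2-SVP in the gas phase. The third gives a barrier of 14.9 kcal/mol in electronic energy above the separated molecules at ωB97X-D/def2-TZVP//B3LYP-D3(BJ)/def2-SVP in the gas phase.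

How much energy is set free on reaching the borate ester? The calculation gives a reaction energy of -45.9 kcal/mol in electronic energy between the separate, relaxed molecules of the two sides at B3LYP-D3(BJ)/def2-SVP in the gas phase. Then comes a reaction energy of -43.9 kcal/mol in electronic energy between the separate, relaxed molecules of the two sides at PBE0-D3(BJ)/def2-TZVP//B3LYP-D3(BJ)/def2-SVP in the gas phase. The third level gives a reaction energy of -41.6 kcal/mol in electronic energy between the separate, relaxed molecules of the two sides at ωB97X-D/def2-TZVP//B3LYP-D3(BJ)/def2-SVP in the gas phase.

Now the shifts of the barrier against the geometry's own level. By the calculation, going from B3LYP-D3(BJ)/def2-SVP to PBE0-D3(BJ)/def2-TZVP//B3LYP-D3(BJ)/def2-SVP, in electronic energy in the gas phase, raises the barrier, counted from the separated molecules, by 2.0 kcal/mol. Likewise, going from B3LYP-D3(BJ)/def2-SVP to ωB97X-D/def2-TZVP//B3LYP-D3(BJ)/def2-SVP, in electronic energy in the gas phase, raises the barrier, counted from the separated molecules, by 8.9 kcal/mol.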